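Start with what you can read off the drawing: `O=[N+]([O-])c1cccc(S[C:3]([O:7][CH2:8][CH:9]=[CH2:5])=[S:1])c1>>O=[N+]([O-])c1cccc(S[C:3](=[O:7])[S:1][CH2:5][CH:9]=[CH2:8])c1`. What sits at the reacting atoms on the left? S1 is a thiocarbonyl sulfur on C3. O7 carries an allyl group through its methylene carbon C8, and that chain ends in the terminal methylene carbon C5, joined by a double bond to C9. C3 also bears a second sulfur atom, which leads to a benzene ring, and on that ring a nitro group stands meta to this sulfur. The molecule on the left is a dithiocarbonate with its allyl group on oxygen. The step drawn here, read from left to right, is a [3,3] rearrangement of an O-allylic thiono compound to the S-allylic thiolo compound, drawn as one step.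

What do you find on the right? Again a dithiocarbonate, now with its allyl group on sulfur and with C3 as a carbonyl carbon. Count the atoms and you get the same set on both sides: the two molecules are isomers. Which bond is new? S1-C5 forms, and the allyl group is now attached through C5, the alkene end of the chain on the left. Which bond is gone? O7-C8 breaks, and O7 stays on C3 as the carbonyl oxygen. What becomes of the bonds in between? C3-O7 rises to a double bond and S1-C3 drops to a single bond. In the allyl chain, C8-C9 rises to a double bond and C9-C5 drops to a single bond, and C8 is now the terminal methylene carbon.

The class is one in which one molecule becomes another; for both reaction energies the reactant side's energy is taken off the product side's: a difference between the reactant and the product, each at its lowest located minimum; the level is B3LYP-D3(BJ)/def2-SVP in the gas phase, for geometries and harmonic frequencies too. A correction of -0.7 kcal/mol leads from this step's reaction energy of -13.2 kcal/mol in electronic energy to -13.9 kcal/mol with zero-point energy. Zero-point energy is what vibrations hold even at absolute zero; the number of molecules stays the same, so no free motion is traded for vibration: the correction comes from vibrations that have grown stiffer or softer. For the 14,077 computed steps of whatever class in which one molecule becomes another, the largest with 26 non-hydrogen atoms, the corrections centre on a median of 0.0 kcal/mol, with four in five between -0.9 kcal/mol and +1.8 kcal/mol; without a class to go by, the estimate is the electronic reaction energy itself, give or take 1.8 kcal/mol. Counting this class alone, 344 steps give a median correction of -0.8 kcal/mol, four in five between -1.0 kcal/mol and -0.7 kcal/mol; the step told here stands at the upper end of that range. The finer rule puts the reaction energy with zero-point energy of a further step of the class at its electronic reaction energy less 0.8 kcal/mol, margin 0.2 kcal/mol, as far as that range reaches from the median; neither margin says how accurate a reaction energy is at this level: each measures the spread of the correction. This step by the coarser rule: -13.2 kcal/mol unchanged, against -13.9 kcal/mol from the calculation, a gap of 0.7 kcal/mol, inside that rule's margin of 1.8 kcal/mol. With the class known, -13.2 kcal/mol less 0.8 kcal/mol comes to -14.0 kcal/mol, which leaves 0.1 kcal/mol to the computed -13.9 kcal/mol, inside the class's margin of 0.2 kcal/mol; on this step the class's rule is the closer of the two.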